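Start with what sits on the reacting atoms. The ketene `CS[CH:3]=[C:5]=O` has a methylthio group on C3, so the sulfur is bonded directly to that carbon, and C3 also carries one hydrogen. Next along the chain is C5, which has no hydrogen and no substituent at all: it is double-bonded to C3 on one side and to its own oxygen on the other. The aldehyde `CC(C)[CH:8]=[O:7]` brings C8 and O7, joined by a double bond; C8 carries one hydrogen and an isopropyl group, and O7 carries nothing further. Those four atoms take part in the step, written with its labels as `CS[CH:3]=[C:5]=O.CC(C)[CH:8]=[O:7]>>CS[C@@H:3]1[C:5](=O)[O:7][C@H:8]1C(C)C`.

Now read the right-hand side atom by atom. C3 is bonded to C8, a carbon-carbon link absent from both starting molecules, so C3-C8 is a new bond. C5 is bonded to O7, so C5-O7 is a new bond as well. That makes two bonds formed, and none of the drawn bonds breaks. What gives way is the double bonds: C3-C5 drops to a single bond and C8-O7 drops to a single bond. The oxygen on C5 keeps its double bond and ends up as the carbonyl oxygen of an ester group, with O7 as the other oxygen of that group. The product `CS[C@@H:3]1[C:5](=O)[O:7][C@H:8]1C(C)C` is a four-membered lactone, its ring made of three carbons and one oxygen. The methylthio group stays on C3 and the isopropyl group stays on C8, so the two substituents end up on neighbouring ring carbons, and each of those carbons still has its hydrogen. Both carbons are stereocentres as drawn.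

How high is the pass that the two molecules must cross to get there?

Energies are electronic, at B3LYP-D3(BJ)/def2-SVP; the barrier is counted from the complex of the two partners; each number in a solvent rests on single points at the gas-phase geometries and is set against the gas phase; 0.5 kcal/mol or less counts as about the same. The calculation gives this step a barrier of 21.7 kcal/mol in the gas phase. Acetonitrile lowers the barrier by 2.5 kcal/mol in the conductor-like model and lowers it by 2.9 kcal/mol in SMD. Toluene lowers the barrier by 1.3 kcal/mol in the conductor-like model and lowers it by 1.2 kcal/mol in SMD. Acetonitrile leaves the barrier 1.2 kcal/mol below where toluene leaves it, both in the conductor-like model. Charges are IAO charges. The labelled atoms are C3 and C5 of the ketene and C8 and O7 of the aldehyde, where C3-C8 and C5-O7 are the new bonds and C3-C5 and C8-O7 each drop to a single bond. The labelled atoms bear 0.15 e less charge, whatever its sign, at the transition state than at the reactant end of the path. Of every 100 steps computed alike whose labelled atoms bear over 0.10 e less charge, signs aside, at the transition state, acetonitrile in the conductor-like model lowers the barrier in 31, leaves it about the same in 36 and raises it in 33: this step is one of the 31 with the lower barrier; in SMD acetonitrile lowers this step's barrier.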